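Two partners are drawn, and the first thing to read from them is where the substituents stand. In `Br[c:2]1o[cH:5][cH:1][cH:9]1` the bromine stands on C2, which is bonded to the ring oxygen and to C9. The ring oxygen links C2 to C5, and C5 carries a hydrogen, as do C1 and C9. In `CNC(=O)[CH:7]=[CH2:8]` the amide group stands on C7, while C8 is the methylene end of the double bond. The two ring carbons that take up new bonds are therefore different, one bearing bromine and one bearing hydrogen. The two carbons of the double bond differ as well, one bearing the amide group and one bearing two hydrogens.

That difference opens a fork. The ortho pairing is drawn in `Br[c:2]1o[cH:5][cH:1][cH:9]1.CNC(=O)[CH:7]=[CH2:8]>>CNC(=O)[C@@H:7]1[C@@:2]2(Br)O[C@H:5]([CH:1]=[CH:9]2)[CH2:8]1`, and in it C2-C7 and C5-C8 form. The meta pairing joins the same partners the other way round, and in it C2-C8 and C5-C7 form. Two bonds form on every path. In all four, C9-C1 rises to a double bond, C2-C9 and C1-C5 drop to single bonds, and C7-C8 drops to a single bond. The reacting atoms form a ring of six atoms at each transition state. Each pairing is reached by two paths that make the same bonds and go by different names, endo and exo, and at all four transition states the amide carbonyl group is s-cis to the reacting C7-C8 double bond. The members are thus endo ortho, endo meta, exo meta and exo ortho.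

The forecaster reasoned that the ring oxygen would donate strongly and the bromine only weakly. It reasoned that the largest diene coefficient would therefore sit at C5. It also reasoned that the largest coefficient of the other partner would sit at C8. The forecaster expected that joining these two ends would favour the ortho pairing. The forecaster expected that the poorer orbital overlap of the meta pairing would raise the barrier. The forecaster expected that overlap of the amide carbonyl with the furan pi system would give endo a small margin over exo in each pairing, and it judged that the split between the pairings would be the larger effect. The forecaster expected that the barriers would rise from endo ortho through exo ortho and endo meta to exo meta.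

What follows is electronic energy at ωB97M-V/def2-TZVP on geometries from B3LYP-D3(BJ)/def2-SVP in the gas phase wherever nothing else is named, with each barrier counted from the separated molecules. On the four barriers, the blind forecast that the barriers would rise in the order the endo ortho path, the exo ortho path, the endo meta path and the exo meta path does not hold: in rising order of the barrier in electronic energy above the separated molecules at ωB97M-V/def2-TZVP//B3LYP-D3(BJ)/def2-SVP in the gas phase: the endo ortho path, 16.2 kcal/mol; the endo meta path, 17.6 kcal/mol; the exo ortho path, 19.3 kcal/mol, and the exo meta path, 19.7 kcal/mol, about the same. The endo ortho path is favoured over the endo meta path, of the paths computed. For that pair of paths, the barrier in electronic energy above the separated molecules at ωB97M-V/def2-TZVP//B3LYP-D3(BJ)/def2-SVP in the gas phase of the endo meta path lies 1.4 kcal/mol above that of the endo ortho path.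

The transition states themselves come next. The bond orders are of Wiberg's kind, in the IAO basis, at B3LYP-D3(BJ)/def2-SVP. Each path has two forming bonds to follow, by distance and by bond order. C2-C7 at the transition state of the endo ortho path, 2.27 Å, is longer than C5-C8, 2.01 Å. In bond order, C2-C7 has made 36% of its change in bond order at the transition state of the endo ortho path, and C5-C8 has made 52% of its change in bond order. The meta pairing brings the other two distances into view. C2-C8 at the transition state of the endo meta path, 2.01 Å, is shorter than C5-C7, 2.27 Å. By bond order, C2-C8 has made 51% of its change in bond order at the transition state of the endo meta path, and C5-C7 has made 37% of its change in bond order. C2-C8 at the transition state of the exo meta path, 2.02 Å, is shorter than C5-C7, 2.26 Å. There, C2-C8 has made 51% of its change in bond order at the transition state of the exo meta path, and C5-C7 has made 38% of its change in bond order. The last path returns to C2-C7 and C5-C8. C5-C8 at the transition state of the exo ortho path, 1.99 Å, is shorter than C2-C7, 2.33 Å. There, C2-C7 has made 34% of its change in bond order at the transition state of the exo ortho path, and C5-C8 has made 53% of its change in bond order. C5-C8 is further along than C2-C7 at the transition state of the exo ortho path. Across these geometries, the transition state is central in all four paths.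

The last structures to examine are the products. The calculation assigns the product `CNC(=O)[C@H]1C[C@H]2C=C[C@]1(Br)O2` a reaction energy on the endo ortho path of -19.2 kcal/mol in electronic energy between the separate, relaxed molecules of the two sides at ωB97M-V/def2-TZVP//B3LYP-D3(BJ)/def2-SVP in the gas phase. The product `CNC(=O)[C@H]1C[C@@]2(Br)C=C[C@@H]1O2` comes with a reaction energy on the endo meta path of -17.9 kcal/mol in electronic energy between the separate, relaxed molecules of the two sides at ωB97M-V/def2-TZVP//B3LYP-D3(BJ)/def2-SVP in the gas phase. The product `CNC(=O)[C@H]1C[C@]2(Br)C=C[C@H]1O2` shows a reaction energy on the exo meta path of -16.8 kcal/mol in electronic energy between the separate, relaxed molecules of the two sides at ωB97M-V/def2-TZVP//B3LYP-D3(BJ)/def2-SVP in the gas phase. The product `CNC(=O)[C@H]1C[C@@H]2C=C[C@@]1(Br)O2` has a reaction energy on the exo ortho path of -18.8 kcal/mol in electronic energy between the separate, relaxed molecules of the two sides at ωB97M-V/def2-TZVP//B3LYP-D3(BJ)/def2-SVP in the gas phase. Does the reaction energy go along with the barrier here?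

Among the four paths, in every pair that differs in both, the lower barrier in electronic energy above the separated molecules at ωB97M-V/def2-TZVP//B3LYP-D3(BJ)/def2-SVP in the gas phase goes with the lower reaction energy between the separate, relaxed molecules of the two sides; in two further pairs the barrier differs though the reaction energy does not.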